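`[CH:9]#[N+:1][NH-:5].O=C1C=CC(=O)N1C[CH:3]=[CH2:4]`

C9-C3 and N5-C4 are the two bonds to make in `[CH:9]#[N+:1][NH-:5].O=C1C=CC(=O)N1C[CH:3]=[CH2:4]>>O=C1C=CC(=O)N1C[C@@H:3]1[CH:9]=[N:1][NH:5][CH2:4]1`. As drawn, from left to right, this step is a 1,3-dipolar cycloaddition of a nitrile imine to an alkene.

On the left stands the parent nitrile imine, a chain of three heavy atoms: carbon, nitrogen, nitrogen. C9 carries one hydrogen and is triply bonded to N1. N1 bears the positive charge, and N5 bears the negative charge and one hydrogen. Its partner is a maleimide whose ring nitrogen carries an allyl group, and the double bond that reacts is the allyl one, C3-C4. C3 carries one hydrogen and the methylene group that links it to the imide nitrogen. C4 is the terminal methylene end, with two hydrogens.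

The product is a pyrazoline, a five-membered ring with two neighbouring nitrogens, and a methylene group ties it to the imide nitrogen. No pair of bonded atoms comes apart on the way there. C9-N1, triple on the left, is a double bond on the right, and C3-C4 drops to a single bond. Both formal charges are gone from the product. C3 is now a stereocentre, drawn as one configuration, and C4 is a ring methylene bonded to N5, which still has its hydrogen.

A reaction energy is the difference between the separate, relaxed molecules of the two sides; the comparison is of electronic energies in the gas phase; the geometries come from B3LYP-D3(BJ)/def2-SVP and stay the same at both levels. From B3LYP-D3(BJ)/def2-SVP to ωB97M-V/def2-TZVP this step's reaction energy goes from -66.1 kcal/mol to -70.2 kcal/mol; that is a shift of -4.1 kcal/mol. Over 323 counted steps of this class, the median shift is -5.1 kcal/mol, with eight of ten between -6.4 kcal/mol and -2.9 kcal/mol; this step is among those counted and lies inside that span. On a further step of the class, the estimate of the reaction energy at ωB97M-V/def2-TZVP is the value at B3LYP-D3(BJ)/def2-SVP less 5.1 kcal/mol; the margin is 2.2 kcal/mol (how far the span above reaches from its median); it is the shift's spread that the margin measures: how near either level comes to the true value is another matter. Worked on this step, -66.1 kcal/mol less 5.1 kcal/mol makes -71.2 kcal/mol; the calculation at ωB97M-V/def2-TZVP has -70.2 kcal/mol; the difference, 1.0 kcal/mol, is inside the margin.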